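Start at the metal and look at the groups that sit next to it, in this step: `[Rh+2:6]<-1<-2<-3<-4(<-[n:1]5c(=O)c(/C=C/c6ccccc6)n[nH]c5-c5cccc[cH:4]5)([O:2]C(=[O:5])C)<-[cH]5[cH]4[cH]3[cH]2[cH-]51>>[Rh+2:6]<-1<-2<-3<-4<-5([c:4]6c(-c7[nH]nc(c([n:1]75)=O)/C=C/c5ccccc5)cccc6)(<-[O:2]=C([OH:5])C)<-[cH]5[cH]1[cH]4[cH]3[cH-]52`. At the start Rh6 bears cyclopentadienyl and acetate. Beside those groups stands N1, a ring nitrogen of a heterocycle that also bears a carbonyl, a styryl arm and a second ring nitrogen carrying its own hydrogen. On the ring carbon next to N1 hangs a benzene ring, and the ortho carbon of that benzene ring is C4, which carries H4. The acetate sits on rhodium through O2, and its other oxygen, O5, stands free.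

What happens here? In kind, the step is a metalation of an aromatic carbon by rhodium, with the proton passed to a bound carboxylate. By the drawing, Rh6-C4 and H4-O5 form, and C4-H4 breaks. Behind the structures and energies stands a neural network potential named OrbMol v2. On the product side you read acetic acid, still held on rhodium through O2, and a new metallacycle running through Rh6, N1, the heterocycle carbon, the benzene carbon it holds, and C4. The styryl arm and the carbonyl take no part.

Now, what does the drawing leave open? Does the metal already touch C4 before the hydrogen moves? The drawing omits it, but at the start C4 is in contact with Rh6. What became of the acetate chelate? Opening the carboxylate chelate comes before this step and is not in the barrier. Where does the starting complex come from? This is one step of the cycle, from a complex treated as already formed. And what charge does the whole assembly carry? The system is a singly charged cation, computed without a counterion.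

Let us walk the atoms through the three points. How does the new metal-carbon contact develop? In the reactant form Rh6-C4 is 2.62 Å, at the transition state 2.24 Å, in the product form 2.03 Å. What about the travelling hydrogen? C4-H4 is 1.09 Å in the reactant form and 1.27 Å at the saddle. H4-O5 runs from 1.41 Å at the transition state to 0.98 Å in the product form. How does H4 stand between its old partner and its new one? At the transition state the angle C4-H4-O5 comes to 159°. What does the oxygen on the metal do meanwhile? Rh6-O2 is 2.02 Å in the reactant form, 2.06 Å in the transition structure and 2.15 Å in the product form. And the nitrogen anchor? At the transition state Rh6-N1 is 2.08 Å; it is 2.08 Å in the reactant form and 2.07 Å in the product form. Look next at the angles around rhodium, which tell you how the new ring takes shape. At the saddle point the angle N1-Rh6-C4 is 77°, in the product form 79°. At the saddle point the angle O2-Rh6-C4 comes to 102°.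

Now for the energies, and first where they come from. OrbMol v2 aims to copy ωB97M-V/def2-TZVPD; a small network trained at that level on similar steps corrected the electronic energies. Zero-point energy is not part of the electronic energies, while a hydrogen moves in this step. The zero is the starting minimum, with gas-phase electronic energy. The path from the reactant form passes over a barrier of 4.9 kcal/mol. The path was traced from a single initial conformer. And where does the path end? Counted from the start, the final form is 16.7 kcal/mol lower, which leaves 21.6 kcal/mol for the reverse step.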